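Picture what the forecaster had in front of it: the drawn structures, the four bonds that change, and what was asked. It had no number from any calculation. You can look at the same drawings. The reactants are `C[NH:1]O` and `[H]/N=[C:7](\N)[C:6]#N`, the products `C[N:1](O)[C:6]#N` and `[H]/N=[CH:7]\N`. Which bonds are new in the products? N1-C6 forms and H1-C7 forms. In exchange N1-H1 breaks and C7-C6 breaks. The reacting atoms N1, H1, C7 and C6 form a ring of four atoms at the transition state.

How did the forecaster get from there to a barrier? The forecaster reasoned that nothing stabilises such a four-membered arrangement, so the barrier should be high. It thought that some features would soften this. The forecaster argued that the cyano carbon could accept the lone pair of the hydroxylamine nitrogen while still bound to the amidine carbon. The forecaster pictured the amidine carbon carrying carbene-like or anionic character between its two nitrogens. It reasoned that the oxygen neighbour would make the attacking nitrogen somewhat more nucleophilic. On geometry, the forecaster expected the breaking carbon-carbon bond to be strongly stretched and the new nitrogen-carbon bond to be partly formed. The forecaster judged that both heavy-atom bonds would be about equally changed and that the energy change would be small, so it guessed a central transition state.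

The RGD1 data set gives the saddle point and the energies: electronic energies at B3LYP-D3/TZVP in the gas phase, each side as the set optimised it, each molecule on its own. Ours, on the set's geometries, are the bond orders (Wiberg, IAO basis) and the IAO charges, at B3LYP-D3(BJ)/def2-SVP. The set assigned the saddle point to this reaction with a trained classifier, and it reports no path followed from it at a DFT level.

Begin with the geometry of the four-membered ring. The saddle point has N1-C6 at 1.44 Å at the transition state. On this new bond to the cyano carbon: the forecast of 1.65 Å for N1-C6 was 0.21 Å too long. What about the bond that the cyano group gives up? The optimised structure shows C7-C6 at 2.26 Å. The forecast of 1.95 Å for C7-C6 was 0.31 Å too short. The two bonds to the hydrogen complete the ring, with N1-H1 at 1.16 Å and H1-C7 at 1.65 Å.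

How high does all this stand? The calculation finds a 74.5 kcal/mol barrier above the separate reactants. As to that height, the blind forecast of 75.0 kcal/mol for the barrier was 0.5 kcal/mol too high, which counts as a hit. Seen from the other side there is a reverse barrier of 68.7 kcal/mol above the separate products. Between the two sides you have a reaction energy that comes to 5.7 kcal/mol.

Now turn to the bond orders, and ask how far each bond has come. For the heavy-atom pair, N1-C6 has made 80% of its change in bond order at the transition state, and C7-C6 has made 77% of its change in bond order. For the pair at the hydrogen, N1-H1 has made 37% of its change in bond order, and H1-C7 has made 27% of its change in bond order. Over the whole ring, the four forming and breaking bonds have made 55% of their change in bond order on average. Where does that place the saddle point between the two sides? Here the blind forecast that the transition state would be central holds: this is a central transition state.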